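Read the groups off the drawing: in `[H]/[N:5]=[C:6](\[NH2:7])[CH2:2][C:1](=O)C(N)=O>>[NH:5]=[C:6]=[CH2:2].NC(=O)[C:1](=O)[NH2:7]`, C6 carries the imine nitrogen N5 and the amino nitrogen N7, the methylene carbon C2 stands next to it, and beyond C2 sits the ketone carbon C1 with its primary amide group. The steps classed with this one are steps that start from one molecule, taken from two public data sets and computed anew; they share one pattern of bonds with it: a carbon-nitrogen bond forms, a carbon-carbon bond breaks, a carbon-nitrogen bond breaks and a carbon-carbon single bond becomes a double bond. For the class it counts which bonds change and which of them share an atom, nothing else in the molecule; no member has more than 10 non-hydrogen atoms. What is the reactant, then? It is one open chain, with an amidine at one end and a keto amide at the other. Which bonds change? The amino nitrogen N7 changes partner: C6-N7 breaks and C1-N7 forms. C2-C1 breaks as well, and that cuts the chain in two. C2-C6 rises to a double bond. What shape do the reacting atoms take at the saddle point? Four of the five labelled atoms, C1, C2, C6 and N7, form a ring there, and N5 lies outside it. What do you have at the end? You have two molecules. `[CH2:2]=[C:6]=[NH:5]` is a ketenimine: C2 stands as its methylene end, and C6 bears N5 as its one nitrogen. `NC(=O)[C:1]([NH2:7])=O` is oxamide, and C1 now bears N7, which turns the ketone carbon into an amide carbon. Both barriers are electronic energies in the gas phase, counted from the minimum at the reactant end of the path, on geometries from B3LYP-D3(BJ)/def2-SVP. This step's barrier reads 59.1 kcal/mol at B3LYP-D3(BJ)/def2-SVP and 62.9 kcal/mol at ωB97M-V/def2-TZVP, a move by +3.8 kcal/mol. Over 419 steps of the class, computed alike, that change has a median of +3.8 kcal/mol; its middle eight tenths run from +0.7 kcal/mol to +7.7 kcal/mol: this step lies inside that span. Here the allowance outweighs the class's median move, +3.8 kcal/mol; take the barrier at B3LYP-D3(BJ)/def2-SVP of a next step computed alike and add the median of its class; the barrier at ωB97M-V/def2-TZVP should lie within 3.9 kcal/mol of that: in the class itself that held for eight of ten or more of the steps. If nothing is added, this step's barrier at B3LYP-D3(BJ)/def2-SVP is 3.8 kcal/mol off the one at ωB97M-V/def2-TZVP; the class's median added gives a sum of 62.9 kcal/mol, 0.0 kcal/mol away: within the allowance. The 419 steps counted include this step.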